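How high is the barrier for this ring closure, and how long is the forming bond at the transition state?

Let us begin with the drawing: `[CH:9](=[CH2:3])COc1c(-n2c(O)nc(n2)-c2ccccc2)cc(Cl)c[c:6]1>>c1ccccc1-c1nn(c(n1)O)-c1cc(c[c:6]2c1OC[C@H:9]2[CH2:3])Cl`. C6 is a carbon of the chlorinated benzene ring, and it carries no hydrogen in the reactant. One neighbour of C6 is the ring carbon that bears the ether oxygen. That oxygen is joined through one methylene carbon to C9, and C9 carries a double bond to the terminal carbon C3. One ring carbon lies between C6 and the carbon with the chlorine. On the far side of the oxygen-bearing carbon stands a five-membered nitrogen ring with a hydroxy group and a phenyl group.

Now compare the two sides. C9-C6 forms, and C3-C9 falls to a single bond. In the product, C3 is a methylene end that carries the odd electron. The reaction is a five-membered ring closure by an aryl radical onto an allyl group.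

What could one say from the structures alone? The forecaster reasoned that an odd electron in an in-plane orbital of the ring would be highly reactive. It thought the electronic part of the barrier would be low. It reasoned that freezing the rotors of the allyl chain would add to that in free energy. The forecaster expected a strongly exothermic step and so an early transition state with a long forming C9-C6 bond.

Now the transition state itself. In the calculation it shows a C9-C6 length of 2.31 Å at the saddle point. The guess of 2.32 Å for C9-C6 lay 0.01 Å too long. The product has C9-C6 measuring 1.52 Å at the end of the path. For the alkene carbons, the three pictures give C3-C9 measuring 1.32 Å at the reactant end, a C3-C9 distance of 1.34 Å in the transition state and a C3-C9 distance of 1.48 Å at the path's product end.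

Next come the energies. Behind coordinates and energies stands a neural network potential, OrbMol v2. Here, barriers count from the minimum at the start of the path, in gas-phase free energy (Grimme's treatment of low modes, 1 atm and 298 K). The closure has a barrier that comes to 2.8 kcal/mol. The blind forecast of 6.0 kcal/mol for the barrier was 3.2 kcal/mol too high. For the product side, the calculation shows a -33.4 kcal/mol reaction energy between the two end minima. The path started from one starting conformer. The potential imitates ωB97M-V/def2-TZVPD.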